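What sits where? In the reaction `COc1cccc([C:5](=O)[C@@:6]2(C)[CH:4]=[CH:8][CH:7]=[CH:3]2)c1>>COc1cccc([C:5](=O)[C@@H:4]2[C:6](C)=[CH:3][CH:7]=[CH:8]2)c1`, C6 on the left carries the methyl group and the carbonyl carbon C5 of the methoxybenzoyl group, and its ring neighbour C4 carries one hydrogen. The drawing demands two changes at C5: C5-C6 breaks and C5-C4 forms. Around the ring, C6-C3 and C8-C7 rise to a double bond, while C4-C8 and C7-C3 drop to a single bond.

As drawn, from left to right, this step is a [1,5]-sigmatropic shift of an acyl group around a cyclopentadiene ring.

What could be foreseen from this alone? The forecaster reasoned that acyl groups migrate readily. It pictured a bridged transition state with C5 over the C6-C4 edge. The carbonyl and ring pi systems should interact there, and the walk should be easier than a methyl walk on the same ring. The forecaster judged that the methoxyphenyl ring would neither help nor hinder much. For the end of the step, the forecaster argued that a methyl group on a double bond would give a more substituted diene. It reasoned that taking the two substituents off one carbon would also help, and that the product should end below the reactant.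

What has to be known first is the height of the saddle point, and on which scale. Barriers are counted from the reactant at its lowest located minimum; unless something else is named they are given in electronic energy, in the gas phase, at ωB97M-V/def2-TZVP//B3LYP-D3(BJ)/def2-SVP. The calculation finds a barrier in electronic energy above the reactant at its lowest located minimum at ωB97M-V/def2-TZVP//B3LYP-D3(BJ)/def2-SVP in the gas phase that comes to 29.6 kcal/mol. The blind forecast of 23.0 kcal/mol for the barrier in electronic energy above the reactant at its lowest located minimum at ωB97M-V/def2-TZVP//B3LYP-D3(BJ)/def2-SVP in the gas phase was 6.6 kcal/mol too low.

Is that bare number the whole answer? Vibrations enter next, with a barrier in electronic energy with zero-point energy above the reactant at its lowest located minimum at ωB97M-V/def2-TZVP//B3LYP-D3(BJ)/def2-SVP in the gas phase that comes to 28.0 kcal/mol. Thermal terms then bring a barrier in enthalpy above the reactant at its lowest located minimum at ωB97M-V/def2-TZVP//B3LYP-D3(BJ)/def2-SVP in the gas phase that comes to 28.0 kcal/mol.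

The free energy of activation is the difference in Gibbs free energy between the saddle point and the reactant, with the enthalpy and the entropy term both included. Harmonic vibrations yield a barrier in free energy (harmonic, 1 atm) above the reactant at its lowest located minimum at ωB97M-V/def2-TZVP//B3LYP-D3(BJ)/def2-SVP in the gas phase that comes to 28.1 kcal/mol. At the geometry level, going from electronic energy to free energy (harmonic, 1 atm) at B3LYP-D3(BJ)/def2-SVP in the gas phase lowers the barrier, counted from the reactant at its lowest located minimum, by 1.4 kcal/mol.

And the soft vibrations? Their separate treatment leaves a barrier in free energy (low modes after Grimme, 1 atm) above the reactant at its lowest located minimum at ωB97M-V/def2-TZVP//B3LYP-D3(BJ)/def2-SVP in the gas phase that comes to 28.0 kcal/mol. What of the standard state? The harmonic treatment there has a barrier in free energy (harmonic, 1 M) above the reactant at its lowest located minimum at ωB97M-V/def2-TZVP//B3LYP-D3(BJ)/def2-SVP in the gas phase that comes to 28.1 kcal/mol, and the treatment of the soft modes has a barrier in free energy (low modes after Grimme, 1 M) above the reactant at its lowest located minimum at ωB97M-V/def2-TZVP//B3LYP-D3(BJ)/def2-SVP in the gas phase that comes to 28.0 kcal/mol.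

Where does the step lead? The path has a reaction energy in electronic energy between the minima at the two ends of the path at ωB97M-V/def2-TZVP//B3LYP-D3(BJ)/def2-SVP in the gas phase that comes to -4.6 kcal/mol. The geometry level has a reaction energy in electronic energy between the minima at the two ends of the path at B3LYP-D3(BJ)/def2-SVP in the gas phase that comes to -5.9 kcal/mol. The separated molecules show a reaction energy in electronic energy between the separate, relaxed molecules of the two sides at ωB97M-V/def2-TZVP//B3LYP-D3(BJ)/def2-SVP in the gas phase that comes to -4.0 kcal/mol. The blind forecast of -3.0 kcal/mol for the reaction energy in electronic energy between the separate, relaxed molecules of the two sides at ωB97M-V/def2-TZVP//B3LYP-D3(BJ)/def2-SVP in the gas phase was 1.0 kcal/mol too high, which counts as a hit.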